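`C[Si](C)(C)O[CH:8]=[CH2:2].C[C:9](=[O:10])[O:3][OH:5]`

Which bonds have to be made and which broken, among C2-O5, C8-O5, H5-O10, O5-H5 and O5-O3, in this reaction: `C[Si](C)(C)O[CH:8]=[CH2:2].C[C:9](=[O:10])[O:3][OH:5]>>C[Si](C)(C)O[C@H:8]1[CH2:2][O:5]1.C[C:9]([OH:10])=[O:3]`? The step drawn here, read from left to right, is an epoxidation of an alkene by a peracid (the Prilezhaev reaction).

What are the two molecules? Start with the alkene. Its double bond joins C8 and C2. C2 is a terminal methylene carbon with two hydrogens. C8 carries one hydrogen and an oxygen, and that oxygen is linked to a silicon with three methyl groups, a trimethylsilyl group. The partner is peracetic acid. Its C9 bears a methyl group, a double bond to O10 and a single bond to O3. O3 is joined to O5, and O5 carries H5, which gives you the chain C9, O3, O5, H5.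

Now sort your list. Which atom takes up both alkene carbons? That is O5: C2-O5 forms and C8-O5 forms. What does O5 give up? Both of the bonds it has in the peracid: O5-O3 breaks and O5-H5 breaks. And the two carbons? C2-C8 drops to a single bond. Where does H5 end up? On O10, where H5-O10 forms. At the other end of the acid, C9-O10 drops to a single bond and O3-C9 rises to a double bond.

Which bonds stay untouched? The bond from C8 to its oxygen, the silicon-oxygen bond and the bond from C9 to its methyl group are the same on both sides.

What is new in the products? One holds a three-membered ring of C2, C8 and O5, with the trimethylsilyloxy group and a hydrogen on C8 and two hydrogens on C2. The other is acetic acid, its hydroxyl group now made of O10 and H5, its doubly bonded oxygen now O3.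

B3LYP-D3(BJ)/def2-SVP for energies, geometries and harmonic frequencies alike, ideal gases at 298.15 K and 1 atm each; in this class two molecules meet at the saddle point, and barriers count from the separated molecules. From electronic to Gibbs free energy a barrier adds three changes: zero-point energy, thermal enthalpy, and entropy times minus the temperature. In electronic energy 6.2 kcal/mol, in free energy 18.2 kcal/mol: this reaction's correction comes to +12.0 kcal/mol. By itself the entropy term is +12.0 kcal/mol: two molecules that moved freely are one unit at the saddle point, and that motion is now vibration. Over 177 counted reactions of the class: a median of +10.8 kcal/mol, +10.2 kcal/mol to +11.8 kcal/mol for four in five; here it lies over that range. Among these reactions a correction of +10.8 kcal/mol brought the electronic barrier to the one in free energy, within a margin of 1.0 kcal/mol, in at least four cases in five. For this reaction the sum is 17.0 kcal/mol, the computed barrier 18.2 kcal/mol: a gap of 1.2 kcal/mol, outside the margin. On the same geometries the more reliable ωB97M-V/def2-TZVP gives this step an electronic barrier of 19.6 kcal/mol.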